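`CC[S+:2]([CH2:6][CH3:9])[CH-:1]c1cccc([N+](=O)[O-])c1`

Three bonds have to be made or broken here, H9-C1, H9-C9 and C6-S2, in the reaction `CC[S+:2]([CH2:6][CH3:9])[CH-:1]c1cccc([N+](=O)[O-])c1>>[CH2:9]=[CH2:6].CC[S:2][CH2:1]c1cccc([N+](=O)[O-])c1`. As drawn, from left to right, this step is an alpha',beta elimination of a free sulfonium ylide over five centres, the ylide carbon taking the beta hydrogen, giving an alkene and a sulfide. The reactant `CC[S+:2]([CH-:1]c1cccc([N+](=O)[O-])c1)[CH2:6][CH3:9]` carries a formal positive charge on the sulfur S2 and a formal negative charge on the adjacent carbon C1. S2 is bonded to three carbons: C1, the methylene carbon C6 of one ethyl group, and the methylene carbon of the other ethyl group. C1 bears one hydrogen and a benzene ring, and that ring has a nitro group in the meta position relative to C1. C6 is joined to C9, the methyl carbon of its ethyl group, and H9 is one of the three hydrogens on C9. H9 passes from C9 to C1: H9-C9 breaks, the H9-C1 bond forms, and C1 then bears two hydrogens. C6-S2 breaks as well. C9-C6 rises to a double bond, and these two carbons, each with two hydrogens, make up the ethene `C=C`. The other product, the sulfide `CC[S:2][CH2:1]c1cccc([N+](=O)[O-])c1`, has S2 bonded to two carbons, C1 and the methylene carbon of the remaining ethyl group, and neither S2 nor C1 carries a formal charge. As its zero a barrier has the reactant at its lowest located minimum; nothing was optimised in a solvent model: the gas-phase geometries are kept, and the energy in such a model is computed on them as they are; the barriers told here are electronic energies, all at B3LYP-D3(BJ)/def2-SVP. This step's barrier is 14.4 kcal/mol in the gas phase and 17.3 kcal/mol in a conductor-like polarizable continuum model of acetonitrile, and the shift is +2.9 kcal/mol. Looking at all 62 counted steps of this class, a median shift of +1.2 kcal/mol is found, and a span of +0.3 kcal/mol to +2.2 kcal/mol for eight of ten; this step, itself not counted, lies above that span. Turning to a further step of this class, the barrier in the conductor-like model of acetonitrile is estimated as the one in the gas phase plus 1.2 kcal/mol; that estimate has a margin of 1.0 kcal/mol (so far does the span reach from its median); the margin speaks of the shift alone and leaves open whether the continuum model is right; at 1.0 kcal/mol the margin is over half of the median's 1.2 kcal/mol: the rule says which way the barrier shifts rather than how far. On the present step 14.4 kcal/mol plus 1.2 kcal/mol comes out at 15.6 kcal/mol, beside 17.3 kcal/mol computed in the conductor-like model of acetonitrile; the gap, 1.7 kcal/mol, lies outside the margin; with nothing added the gap would be 2.9 kcal/mol. On the same geometries the more reliable ωB97M-V/def2-TZVP gives this step a gas-phase barrier of 23.7 kcal/mol.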